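`C[C:7](C)=[N:4]N[CH:2]=[O:5]`

Two methyl groups sit on C7, and C7 is doubly bonded to N4 in the reactant `C[C:7](C)=[N:4]N[CH:2]=[O:5]`. N4 is singly bonded to a second nitrogen, which carries a hydrogen and bears C2. C2 is a formyl carbon, doubly bonded to O5. The same molecule, drawn without the label on oxygen, is `C[C:7](C)=[N:4]N[CH:2]=O`, and the hydrogen on C2 is called H2.

Which bonds change? Take two channels. Channel 1 is drawn as `C[C:7](C)=[N:4]N[CH:2]=[O:5]>>C[C:7]1(C)[O:5][CH:2]2N[N:4]21`. C2-N4 and C7-O5 form. C2-O5 drops to a single bond, and C7-N4 drops to a single bond. The product of channel 1 holds a four-membered ring fused to a three-membered ring.

Channel 2 is drawn as `C[C:7](C)=[N:4]N[CH:2]=O>>C[CH:7](C)[N:4]1N[C:2]1=O`. C2-N4 forms here too, C7-H2 forms, C2-H2 breaks, and C7-N4 drops to a single bond. The product of channel 2 holds one three-membered ring, with a carbonyl group in that ring.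

Which barrier would one expect to be the lower? The forecaster reasoned that closing a ring from the two double bonds would give poor orbital overlap. It expected that the methyl groups would bring channel 1 no help. The forecaster thought that the fused rings of the product would be felt at the saddle point of channel 1. For channel 2, the forecaster reasoned that C7 would take up the hydrogen with its electron pair. The forecaster thought that the lone pair of the neighbouring nitrogen would push C2 to give that hydrogen up. It expected that the carbonyl would stay intact and that a single ring would weigh less than a fused pair. The forecaster expected that channel 2 would have the lower barrier, and it guessed a figure for the gap.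

Unless something else is named, an energy here is an electronic energy at B3LYP-D3/TZVP in the gas phase, and a barrier is counted from the reactant as the data set optimised it on its own. The energies are the RGD1 data set's own, at B3LYP-D3/TZVP; the set assigned each saddle point to its reaction with a trained classifier and reports no path followed from any of them at a DFT level; bond orders and charges are ours, at B3LYP-D3(BJ)/def2-SVP on the data set's geometries. The blind forecast that channel 2 would have the lower barrier does not hold: the barrier in electronic energy at B3LYP-D3/TZVP in the gas phase (above the reactant as the data set optimised it on its own) on channel 2, 90.2 kcal/mol, is higher than that on channel 1, 75.6 kcal/mol. On the size of the gap: the blind forecast of 7.0 kcal/mol for the gap by which channel 2 would lie below the other, both barriers taken in electronic energy at B3LYP-D3/TZVP in the gas phase (above the reactant as the data set optimised it on its own), came out 21.6 kcal/mol too large.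

What do the two saddle points look like? At each one the reacting atoms form a ring of four atoms: C2, N4, C7 and O5 in channel 1, and C2, N4, C7 and H2 in channel 2. Channel 1 shows 1.55 Å for C2-N4 and 2.10 Å for C7-O5 at the transition state of channel 1. By bond order is meant the Wiberg bond order in the IAO basis, at B3LYP-D3(BJ)/def2-SVP on the data set's geometries. On how far each new bond has come: C2-N4 has made 75% of its change in bond order at the transition state of channel 1, and C7-O5 has made 37% of its change in bond order.

Channel 2 shows 1.50 Å for C7-H2 and 1.58 Å for C2-N4 and 1.31 Å for C2-H2 at the transition state of channel 2. For its three bonds, C7-H2 has made 36% of its change in bond order, C2-N4 has made 61% of its change in bond order, and C2-H2 has made 45% of its change in bond order.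

How far apart do the two barriers lie? The barrier in electronic energy at B3LYP-D3/TZVP in the gas phase (above the reactant as the data set optimised it on its own) of channel 2 lies 14.6 kcal/mol above that of channel 1. No winner is named among these channels: the data set holds further channels from this reactant that are not told here.

Which of the new bonds stands further along at each saddle point? At the transition state of channel 1, C2-N4 is further along than C7-O5. At the transition state of channel 2, C7-H2 is less advanced than C2-N4.

And where does each saddle point stand between reactant and product? The transition state is central in both channels.

What of the two products? The reaction energy in electronic energy at B3LYP-D3/TZVP in the gas phase (between the molecules of the two sides, each as the data set optimised it on its own) on channel 1, 52.9 kcal/mol, is higher than that on channel 2, 29.4 kcal/mol.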